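`F/[CH:9]=[CH:6]\[CH:3]=[CH:1]/[CH:4]=[CH2:5]>>F[C@@H:9]1[CH2:5][CH:4]=[CH:1][CH:3]=[CH:6]1`

`CC(=O)/[CH:9]=[CH:6]\[CH:3]=[CH:1]/[CH:4]=[CH2:5]>>CC(=O)[C@H:9]1[CH2:5][CH:4]=[CH:1][CH:3]=[CH:6]1`

The two reactions drawn here belong to one class: read from left to right, each is a 6 pi electrocyclic ring closure.

The single change between the two structures is the group on C9: a fluorine atom in the fluoro member, and an acetyl group, attached through its carbonyl carbon, in the acetyl member. Each reactant is an open chain of six carbons, running C5, C4, C1, C3, C6, C9, with double bonds at C5-C4, C1-C3 and C6-C9. In both members C5-C9 forms between the chain ends and closes a six-membered ring; no bond breaks. C5-C4, C1-C3 and C6-C9 each drop to a single bond, while C4-C1 and C3-C6 each rise to a double bond. The changed group sits directly on C9, one of the two atoms of the new bond; C5, the other, is an unsubstituted methylene end. Each product is a cyclohexadiene carrying that group on the ring carbon C9, next to the ring methylene C5.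

Both members' barriers are counted from the reactant at its lowest located minimum; which barrier is the lower is said only for gaps over 1.0 kcal/mol; the numbers compared are electronic energies at B3LYP-D3(BJ)/def2-SVP; each structure is the one optimised in the gas phase, and the solvent model is laid on it by a single point.

In the gas phase the calculation gives 31.3 kcal/mol for the fluoro member and 29.9 kcal/mol for the acetyl member; the gap is 1.4 kcal/mol, and the lower barrier is the acetyl member's.

The fluoro member comes to a barrier of 31.5 kcal/mol in a conductor-like polarizable continuum model of toluene, the acetyl member to one of 29.9 kcal/mol: the acetyl member has the lower one, by 1.6 kcal/mol.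

The change from the gas phase to the conductor-like model of toluene moves the fluoro member's barrier by +0.2 kcal/mol and the acetyl member's by 0.0 kcal/mol; the acetyl member's barrier less the fluoro member's makes a gap of -1.4 kcal/mol before the change and of -1.6 kcal/mol after, a move of 0.2 kcal/mol.

Among 108 counted pairs that 88 reactions of the class form, by size, the median move is 0.1 kcal/mol for a barrier and 0.1 kcal/mol for a gap, and eight gaps of ten move by 0.3 kcal/mol or less; counted over the 74 pairs whose gap is called in the gas phase: the same order in the conductor-like model of toluene in 70, the other order in none, too close to call in 4; this pair is one of those counted.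

Turning to a further pair of the class, take the gap in the gas phase as the estimate of the gap in the conductor-like model of toluene, usually to within 0.3 kcal/mol; a single barrier moves no further here than a gap: 0.1 kcal/mol in the median against 0.1 kcal/mol; how true the continuum model is lies outside these numbers.

The gap of this pair moves by 0.2 kcal/mol, which lies within the 0.3 kcal/mol of eight in ten; the pair's order holds: the acetyl member has the lower barrier in the gas phase and in the conductor-like model of toluene.

How often such an estimate holds was counted on some computed cases of the class; for further cases it may hold less often.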